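`C[N+:7]([C-:9](c1ccccc1F)[CH:1]=[CH2:5])=[CH2:8]>>C[N:7]1[C:9](c2ccccc2F)=[CH:1][CH2:5][CH2:8]1`

`C[N+:7]([C-:9](c1ccc(Cl)cc1)[CH:1]=[CH2:5])=[CH2:8]>>C[N:7]1[C:9](c2ccc(Cl)cc2)=[CH:1][CH2:5][CH2:8]1`

Each of the two reactions drawn here, read from left to right, is a 1,5-electrocyclisation of a C-vinyl azomethine ylide.

One thing differs between the two structures: the aromatic ring on C9 carries fluorine in the 2-fluorophenyl member and chlorine in the 4-chlorophenyl member. In the 2-fluorophenyl member the fluorine stands on the ring carbon next to the one bonded to C9; in the 4-chlorophenyl member the chlorine stands on the ring carbon opposite that one. Everything else is shared. Each starting molecule has a positively charged nitrogen, N7, which carries a methyl group and a double bond to the methylene carbon C8. N7 is also bonded to C9, which bears the negative charge and holds the aromatic ring and a vinyl group, with C1 double-bonded to the end carbon C5. The new bond is C8-C5. No bond breaks. N7-C8 drops to a single bond, C1-C5 drops to a single bond, and C9-C1 rises to a double bond. C9 is not an end of the new bond: C1 stands between C9 and C5, and N7 stands between C9 and C8. Each product is neutral and holds a five-membered ring of one nitrogen and four carbons. In that ring, C5 and C8 are methylene carbons, N7 keeps its methyl group, and C9 keeps the aromatic ring.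

The geometries come from B3LYP-D3(BJ)/def2-SVP for both kinds of energy, the harmonic frequencies from the same level; the barriers are given at B3LYP-D3(BJ)/def2-SVP, in the gas phase, all of them; no lower barrier is named where the two lie within 1.0 kcal/mol; either member's barrier starts from the reactant at its lowest located minimum; 298.15 K and 1 atm, ideal gas, are the conditions of the free energies.

The 2-fluorophenyl member comes to a barrier of 12.0 kcal/mol in electronic energy, the 4-chlorophenyl member to one of 10.7 kcal/mol: the two lie 1.3 kcal/mol apart, and the 4-chlorophenyl member has the lower barrier.

The 2-fluorophenyl member's barrier stands at 11.7 kcal/mol and the 4-chlorophenyl member's at 10.5 kcal/mol in free energy: the 4-chlorophenyl member has the lower barrier, by 1.2 kcal/mol.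

The change from electronic energy to free energy moves the 2-fluorophenyl member's barrier by -0.3 kcal/mol and the 4-chlorophenyl member's by -0.2 kcal/mol; the 4-chlorophenyl member's barrier less the 2-fluorophenyl member's makes a gap of -1.3 kcal/mol before the change and of -1.2 kcal/mol after, a move of 0.1 kcal/mol.

Across 141 counted pairs of 99 reactions in this class, the median size of a barrier's move is 0.3 kcal/mol, that of a gap's move 0.3 kcal/mol; 0.5 kcal/mol or less is the move of eight gaps in ten; counted over the 72 pairs whose gap is called in electronic energy: the same order in free energy in 69, the other order in none, too close to call in 3; the count takes in this pair too.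

Should a further pair of this class come up, carry the gap over from electronic energy to free energy unchanged and allow 0.5 kcal/mol, which covers eight cases of ten; the barriers themselves move no further in this class: 0.3 kcal/mol in the median against 0.3 kcal/mol; how true the harmonic treatment is lies outside these numbers.

The gap of this pair moves by 0.1 kcal/mol, which lies within the 0.5 kcal/mol that covers eight cases of ten; and the order stands: the lower barrier is the 4-chlorophenyl member's in electronic energy and in free energy.

How often such an estimate holds was counted on some computed cases of the class; for further cases it may hold less often.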